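Read from the drawing, `[CH2:5]=[N+:9]=[N-:4].Clc1ccccc1C[C:3]#[CH:2]>>Clc1ccccc1C[C:3]1=[CH:2][N:4]=[N:9][CH2:5]1`, the groups at the reacting atoms are two hydrogens on C5, one hydrogen on C2 and a methylene linker on C3. The step drawn here, read from left to right, is a 1,3-dipolar cycloaddition of a diazo compound to an alkyne. On the left stands diazomethane, a chain of C5, N9 and N4 with a formal positive charge on N9 and a formal negative charge on N4. Beside it stands a terminal alkyne: C2 is its end carbon, and C3 is the inner carbon. The methylene linker joins C3 to a benzene ring, and a chlorine atom sits on the ring carbon next to the one that bears the linker. On the right stands one neutral molecule with a five-membered ring that holds three carbons and two adjacent nitrogens. Two bonds are new in it: C5-C3 forms between the methylene end of the diazo compound and the inner alkyne carbon, and N4-C2 forms between the terminal nitrogen and the end carbon. C5-N9 drops to a single bond. C3-C2 is drawn triple in the alkyne and double in the product. No bond is lost outright.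

By reaction energy is meant the difference between the separate, relaxed molecules of the two sides; electronic energies in the gas phase are used throughout; one set of geometries, optimised at B3LYP-D3(BJ)/def2-SVP, serves both levels. At B3LYP-D3(BJ)/def2-SVP this step's reaction energy is -55.4 kcal/mol; at ωB97M-V/def2-TZVP it is -56.5 kcal/mol: a shift of -1.1 kcal/mol. In this class, with 479 steps counted, the shift has a median of -2.4 kcal/mol, eight of ten from -4.2 kcal/mol to -0.6 kcal/mol; among those counted, this step lies inside that span. On a further step of the class, its reaction energy at B3LYP-D3(BJ)/def2-SVP less 2.4 kcal/mol stands for the one at ωB97M-V/def2-TZVP, with a margin of 1.8 kcal/mol, that span's farthest reach from its median; the margin is on the shift between the two levels alone, not on how accurate either level is. Worked on this step, -55.4 kcal/mol less 2.4 kcal/mol makes -57.8 kcal/mol; at ωB97M-V/def2-TZVP the calculation gives -56.5 kcal/mol; the difference, 1.3 kcal/mol, is inside the margin.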